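`C[C:3]#[C:4]C.CCC[S:7][OH:1]>>CCC[S@:7](/[C:4](C)=[CH:3]/C)=[O:1]`

`C[C:3]#[C:4]C.Fc1c(F)c(F)c([S:7][OH:1])c(F)c1F>>C/[CH:3]=[C:4](\C)[S@:7](c1c(F)c(F)c(F)c(F)c1F)=[O:1]`

The two reactions drawn here belong to one class: read from left to right, each is a syn addition of a sulfenic acid to an alkyne over five centres, giving the vinyl sulfoxide.

The two structures differ in one place: the group on S7, which is propyl in the propyl member and pentafluorophenyl in the pentafluorophenyl member. All other atoms of the two drawings are the same. One molecule in each reaction is the alkyne, a chain of four carbons with its triple bond between C3 and C4 and one methyl group on each of these two atoms. The other molecule is the sulfenic acid, in which S7 carries O1 and O1 carries H1. The propyl group is an unbranched chain of three carbons, attached to sulfur through an end carbon. The pentafluorophenyl group is a six-membered carbon ring with fluorine on five of its carbons; the sixth ring carbon is the point of attachment to sulfur. In both members the bond C3-H1 forms, the bond C4-S7 forms and the bond O1-H1 breaks. C3-C4, a triple bond in the alkyne, is drawn as a double bond in the product. The varied group stands directly on S7, an atom of a forming bond, and no bond to the group itself forms or breaks. In each product, a vinyl sulfoxide, S7 holds O1, drawn doubly bonded, along with the varied group and C4; C3 holds the former H1 and a methyl group, and C4 holds the other methyl group.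

Each structure is the one optimised at B3LYP-D3(BJ)/def2-SVP, whatever the level of its energy; at 1.0 kcal/mol or less a gap counts as too close to call; the two barriers have one kind of zero: the separated molecules; electronic energy and the gas phase hold for every barrier here. At B3LYP-D3(BJ)/def2-SVP, the propyl member has a barrier of 11.2 kcal/mol and the pentafluorophenyl member one of 12.9 kcal/mol, a gap of 1.7 kcal/mol with the propyl member as the lower. At B3LYP-D3(BJ)/def2-TZVP the calculation gives 12.6 kcal/mol for the propyl member and 14.4 kcal/mol for the pentafluorophenyl member: the two lie 1.8 kcal/mol apart, and the propyl member has the lower barrier. The change from B3LYP-D3(BJ)/def2-SVP to B3LYP-D3(BJ)/def2-TZVP moves the propyl member's barrier by +1.4 kcal/mol and the pentafluorophenyl member's by +1.5 kcal/mol; the pentafluorophenyl member's barrier less the propyl member's makes a gap of +1.7 kcal/mol before the change and of +1.8 kcal/mol after, a move of 0.1 kcal/mol. Across 212 counted pairs of 169 reactions in this class, barriers move by 1.8 kcal/mol in the median, gaps by 0.3 kcal/mol, each taken without its sign; in eight of ten pairs the gap moves by 0.6 kcal/mol at most; where the gap is called at B3LYP-D3(BJ)/def2-SVP, in 99 pairs, the order holds at B3LYP-D3(BJ)/def2-TZVP in 86, turns in none and is too close to call in 13; the count holds this pair too. Turning to a further pair of the class, the gap at B3LYP-D3(BJ)/def2-SVP stands for the gap at B3LYP-D3(BJ)/def2-TZVP, give or take 0.6 kcal/mol in eight cases of ten; the barriers themselves move at least twice as far: 1.8 kcal/mol in the median against 0.3 kcal/mol; none of these numbers says how accurate either level is. This pair's gap moves by 0.1 kcal/mol, within the 0.6 kcal/mol that eight of ten keep; the propyl member has the lower barrier at B3LYP-D3(BJ)/def2-SVP and at B3LYP-D3(BJ)/def2-TZVP alike: the order holds.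

How often such an estimate holds was counted on some computed cases of the class; for further cases it may hold less often.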